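The forecaster could see the drawn structures, the bonds that change, and the method and medium. It could see no energy, no length and no bond order from the calculation.

What do the structures show? The reactant is `C#CCN(C)N=C`, written with labels as `C#[C:5][CH2:7][N:3](N=C)[CH3:6]`. N3 carries three groups: a methyl group at C6, a methylene group at C7 that leads on to the alkyne carbon C5, and a nitrogen that is doubly bonded to a terminal methylene group. The products are `C=N[N+:3](=[CH2:6])[CH2-:7]` and `C#[CH:5]`. To get there, C5-H6 forms, C7-C5 breaks and C6-H6 breaks. The atoms H6, C6, N3, C7 and C5 close a ring of five atoms at the transition state. In the nitrogen fragment as drawn, N3 bears a positive formal charge and C7 a negative one.

How did the forecaster reason toward the barrier? The forecaster argued that a ring of this size would be an awkward frame for passing a hydrogen between two carbons. It reasoned that the charge-separated fragment should lie high above the neutral reactant when nothing surrounds it. The forecaster thought the alkyne carbon would be a reluctant taker of the hydrogen. From these points it expected a barrier above those of ordinary pericyclic steps.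

How did it reason toward the geometry? The forecaster inferred that a step costing so much energy should have a late transition state. It expected the hydrogen to be past the midpoint of its journey to C5. The new bond to C5 should then be somewhat stretched against a normal one, and the old bond to C6 was expected to be stretched slightly further still.

Now the calculation, beginning with the hydrogen and its new partner. The optimised saddle point has a C5-H6 distance of 1.15 Å at the transition state, set against a C5-H6 distance of 1.08 Å at the product end of the path. The blind forecast of 1.38 Å for C5-H6 at the transition state was 0.23 Å too long.

Where does the hydrogen stand relative to the carbon it leaves? The methyl group starts with a C6-H6 distance of 1.11 Å at the reactant end of the path, and the saddle point shows a C6-H6 distance of 1.90 Å at the transition state. On this distance, the forecast of 1.40 Å for C6-H6 was 0.50 Å too short.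

What of the carbon-carbon bond that opens? It goes from a C7-C5 distance of 1.47 Å at the reactant end of the path to a C7-C5 distance of 2.04 Å at the transition state.

How far has each bond come? For what follows, charges are IAO charges and bond orders are Wiberg bond orders in the IAO basis, at B3LYP-D3(BJ)/def2-SVP. By that count, C5-H6 has covered 85% of the way to its product bond order at the transition state, and C6-H6 has covered 84% of the way to its product bond order. For the third bond, C7-C5 has covered 61% of the way to its product bond order. Over the set, the three forming and breaking bonds have made 77% of their change in bond order on average. As to where the saddle point lies on the path, the blind forecast that the transition state would be late holds: this is a late transition state.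

How high is the climb? One convention is needed here: energies are given in electronic energy at ωB97M-V/def2-TZVP//B3LYP-D3(BJ)/def2-SVP in the gas phase, unless something else is named, and a barrier is counted from the minimum at the reactant end of the path. The end points of the path are separated by a reaction energy in electronic energy between the minima at the two ends of the path at ωB97M-V/def2-TZVP//B3LYP-D3(BJ)/def2-SVP in the gas phase that comes to 59.4 kcal/mol. The calculation finds a barrier in electronic energy above the minimum at the reactant end of the path at ωB97M-V/def2-TZVP//B3LYP-D3(BJ)/def2-SVP in the gas phase that comes to 76.8 kcal/mol. The blind forecast of 62.0 kcal/mol for the barrier in electronic energy above the minimum at the reactant end of the path at ωB97M-V/def2-TZVP//B3LYP-D3(BJ)/def2-SVP in the gas phase was 14.8 kcal/mol too low.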